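`COC[N:2]=[N+:6]=[N-:3].c1coc(C[C:8]#[CH:4])n1>>COC[n:2]1[n:6][n:3][c:8](Cc2ncco2)[cH:4]1`

`COC[N:2]=[N+:6]=[N-:3].FC(F)(F)OC[C:8]#[CH:4]>>COC[n:2]1[n:6][n:3][c:8](COC(F)(F)F)[cH:4]1`

The pair shown is made of two reactions of a single class: each time, from left to right as drawn, a 1,3-dipolar cycloaddition of an azide to an alkyne.

Same in both reactions: the azide on the left, its chain N2, N6, N3 with a methoxymethyl group on N2, and the alkyne unit of C8 and C4, with a hydrogen on C4. The left-hand side of the oxazol-2-yl member and of the trifluoromethoxy member is two separate molecules: that azide and a terminal alkyne. The right-hand side of each is one molecule. It carries a five-membered ring of three nitrogens and two carbons. Two new bonds, the same in both reactions: N2-C4 and N3-C8. They join the ends of the azide chain to the ends of the alkyne unit, and the ring closes. The triple bond between C4 and C8 is gone; those two atoms are ring neighbours on the right, and no bonded pair of atoms is parted.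

The one changed group hangs on the methylene carbon attached to C8. In the oxazol-2-yl member it is the oxazole ring, joined through the carbon between its oxygen and nitrogen. In the trifluoromethoxy member it is trifluoromethoxy, joined through oxygen. On both sides that methylene carbon stands between the group and C8: the group is one atom away from C8, on no atom whose bonds change and next to none.

The same structures, those optimised in the gas phase, are used in both media; either member's reaction energy is a difference between the separate, relaxed molecules of the two sides: right-hand side less left-hand side; the four reaction energies are electronic energies, computed at B3LYP-D3(BJ)/def2-SVP; lower means more negative or less positive, and a lower member is named only where the two differ by more than 1.0 kcal/mol.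

In the gas phase the oxazol-2-yl member shows a reaction energy of -77.8 kcal/mol, the trifluoromethoxy member one of -77.7 kcal/mol; with a difference of 0.1 kcal/mol no lower member is named.

The oxazol-2-yl member's reaction energy in a conductor-like polarizable continuum model of acetonitrile amounts to -77.3 kcal/mol, the trifluoromethoxy member's to -78.5 kcal/mol; the difference comes to 1.2 kcal/mol, and the lower value belongs to the trifluoromethoxy member.

On paper, the trifluoromethoxy member's reaction forwards and the oxazol-2-yl member's backwards add up to an exchange, whose energy is the trifluoromethoxy member's reaction energy less the oxazol-2-yl member's.

Putting the conductor-like model of acetonitrile in place of the gas phase shifts the oxazol-2-yl member's reaction energy by +0.5 kcal/mol and the trifluoromethoxy member's by -0.8 kcal/mol; the difference was +0.1 kcal/mol and becomes -1.2 kcal/mol: a change of 1.3 kcal/mol.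

From 504 reactions of this class 697 pairs were formed and counted: a pair's difference changes by a median of 0.4 kcal/mol, against 1.3 kcal/mol for a reaction energy alone, both as sizes; in eight pairs out of ten the change is 1.1 kcal/mol or less; of 438 pairs with a lower member in the gas phase, that member is still the lower in the conductor-like model of acetonitrile in 356, the other one in 2, and the call is too close in 80; this pair was itself counted for the class.

Looking ahead to the next pair of this class, estimate the difference in the conductor-like model of acetonitrile by the one in the gas phase; eight times out of ten the two lie within 1.1 kcal/mol; in 356 of the 438 ranked pairs the lower member stays the same; single reaction energies are shifted at least twice as much, 1.3 kcal/mol against 0.4 kcal/mol in the median; the accuracy of the continuum model is not what these counts test.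

This pair: a change of 1.3 kcal/mol in the difference, outside the 1.1 kcal/mol that covers eight pairs in ten; the call is too close in the gas phase; in the conductor-like model of acetonitrile the lower reaction energy belongs to the trifluoromethoxy member.

How often such an estimate holds was counted on some computed cases of the class; for further cases it may hold less often.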